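What happens when propene meets this small molecule with two double bonds to nitrogen and oxygen, and how high is the barrier of that step?

Start with the groups at the reacting atoms in the reaction as drawn: `[H]/N=[CH:1]/[CH:3]=O.C[CH:8]=[CH2:2]>>[H]/N=[CH:1]/[CH2:2][C@@H:8](C)[CH:3]=O`. Two carbon-carbon bonds form, a carbon-carbon bond breaks and a carbon-carbon double bond becomes a single bond: this step and the other members of its class, steps that start from two molecules, taken from a public data set and computed anew, share this pattern of bonds. The class takes in which changing bonds share an atom and leaves out all else in a structure; in size the members go up to 10 non-hydrogen atoms.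

Take the two molecules in turn. In `[H]/N=[CH:1]/[CH:3]=O`, C1 bears one hydrogen and a double bond to a nitrogen that carries its own hydrogen, which makes C1 the carbon of an imine group. Its neighbour C3 bears one hydrogen and a double bond to oxygen, which makes C3 the carbon of an aldehyde group. The bond C1-C3 joins these two groups directly. The partner `[CH2:2]=[CH:8]C` is propene: C8 bears the methyl group and one hydrogen, C2 is the methylene end, and C8-C2 is the double bond.

C8-C3 forms, and C2-C1 forms. C1-C3 breaks, and C8-C2 drops to a single bond. At the saddle point, the reacting atoms C1, C2, C3 and C8 form a ring of four atoms. In the product `[H]/N=[CH:1]/[CH2:2][C@@H:8](C)[CH:3]=O`, the methylene carbon C2 links the imine carbon C1 to C8, and C8 now bears the methyl group, one hydrogen and the aldehyde carbon C3.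

In this class two molecules meet at the saddle point; level, geometries and harmonic frequencies: B3LYP-D3(BJ)/def2-SVP, gas phase; both barriers count from the separated molecules. A barrier with zero-point energy is the electronic barrier plus the change in the energy that vibrations retain at absolute zero. The electronic barrier of this step, 57.1 kcal/mol, becomes 58.0 kcal/mol with zero-point energy: the correction amounts to +0.9 kcal/mol. Counted over 186 of the class's steps, the correction has a median of +0.9 kcal/mol; the middle four fifths reach from +0.1 kcal/mol to +1.5 kcal/mol; the step told here lies inside that range. With only the electronic barrier of a further step in hand: add 0.9 kcal/mol, keep 0.8 kcal/mol as margin; at least four of five counted steps lay inside. Applied here the rule yields 58.0 kcal/mol, the calculation 58.0 kcal/mol; that leaves 0.0 kcal/mol, which is inside the margin.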